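`C[Si-:8](C)[S@@H+:5]CCc1cc(F)cc(F)c1>>C[SiH:8](C)[S:5]CCc1cc(F)cc(F)c1`

`C[Si-:8](C)[S@H+:5]CCc1ccc(Br)cc1>>C[SiH:8](C)[S:5]CCc1ccc(Br)cc1`

The pair shown is made of two reactions of a single class: each time, from left to right as drawn, a shift of a hydrogen from sulfur to silicon in the Lewis adduct of a silylene with a single thiol molecule, the second half of the insertion into the S-H bond, computed in the gas phase.

The two reactions differ in the substituents of one phenyl ring: the 3,5-difluorophenyl member carries a fluorine atom at each of ring positions three and five, counted from the ring carbon that bears the chain, and the 4-bromophenyl member carries a bromine atom at ring position four. On the left-hand side of each member stands one molecule, in which Si8, bearing two methyl groups and a formal negative charge, is bonded to S5, which bears a formal positive charge, H5 and a two-carbon chain ending in the ring. On the right-hand side stands one neutral molecule, in which the former H5 is bonded to Si8 and S5 carries no hydrogen. The right-hand side has the Si8-H5 bond, which the left-hand side lacks; the S5-H5 bond is gone, and so are the formal charges on Si8 and S5. Each side places the changed group remote from these atoms: two methylene carbons lie between S5 and the ring, and the fluorine or bromine atoms stand on ring carbons.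

The structures of reactants and products were optimised once, at B3LYP-D3(BJ)/def2-SVP, and both levels use them; lower means more negative or less positive, and a lower member is named only where the two differ by more than 1.0 kcal/mol; what is compared throughout is the electronic reaction energy in the gas phase; one definition serves both members: right-hand side less left-hand side, taken between the reactant and the product, each at its lowest located minimum. For the reaction energy at B3LYP/def2-SVP the calculation returns -52.1 kcal/mol for the 3,5-difluorophenyl member and -54.9 kcal/mol for the 4-bromophenyl member; the 4-bromophenyl member's reaction energy is the lower of the two, by 2.8 kcal/mol. The 3,5-difluorophenyl member's reaction energy at B3LYP-D3(BJ)/def2-SVP amounts to -54.7 kcal/mol, the 4-bromophenyl member's to -54.1 kcal/mol, 0.6 kcal/mol from each other: no lower member is named. The 4-bromophenyl member's reaction energy less the 3,5-difluorophenyl member's equals the energy of an exchange on paper, in which the 4-bromophenyl member's reaction runs forwards and the 3,5-difluorophenyl member's backwards. The 3,5-difluorophenyl member's reaction energy shifts by -2.6 kcal/mol between B3LYP/def2-SVP and B3LYP-D3(BJ)/def2-SVP; the 4-bromophenyl member's shifts by +0.8 kcal/mol: the difference goes from -2.8 kcal/mol to +0.6 kcal/mol, a change of 3.4 kcal/mol. From 117 reactions of this class 123 pairs were formed and counted: 1.1 kcal/mol is the median size of a difference's change, 0.8 kcal/mol that of a reaction energy's shift; in eight pairs out of ten the change is 2.2 kcal/mol or less; ranking is possible at B3LYP/def2-SVP for 53 pairs: at B3LYP-D3(BJ)/def2-SVP the ranking comes out the same in 26, opposite in 5, too close to call in 22; the pairs counted for the class include this pair. For one more pair from the class, take the difference as it stands at B3LYP/def2-SVP and use that value at B3LYP-D3(BJ)/def2-SVP: eight pairs out of ten stay within 2.2 kcal/mol; the lower member stays the lower in 26 of 53 pairs that can be ranked; here the difference is no steadier than a single reaction energy, whose median shift is 0.8 kcal/mol against 1.1 kcal/mol; what is measured is the change of level, not the error of either level. The rule, applied to this pair, misses by 3.4 kcal/mol, outside the 2.2 kcal/mol allowed; at B3LYP/def2-SVP the lower reaction energy belongs to the 4-bromophenyl member; at B3LYP-D3(BJ)/def2-SVP the call is too close.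

How often such an estimate holds was counted on some computed cases of the class; for further cases it may hold less often.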